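Notes for later, so that I can redo this from the drawing alone. Reactant end: `COC(=O)C[C@@:9]1([Cl:6])[N:4]=[N:1]1`, plain form `COC(=O)CC1(Cl)N=N1`. The molecule holds a three-membered ring. That ring is made of one carbon and two nitrogens, and the two nitrogens are joined by a double bond. In the labels the ring carbon is C9 and the nitrogens are N4 and N1. C9 has four neighbours: N4, N1, Cl6 and the methylene carbon of the side chain. That methylene carbon leads on to the ester group, which carries no labels on the drawing.

Now the step as drawn: `COC(=O)C[C@@:9]1([Cl:6])[N:4]=[N:1]1>>COC(=O)C[C:9][Cl:6].[N:4]#[N:1]`. The step drawn here, read from left to right, is a loss of dinitrogen from a diazirine to a carbene. Reading across the arrow, C9-N4 breaks and C9-N1 breaks, so two bonds go and the ring is gone. N4 and N1 leave as a molecule of their own, drawn with a triple bond where the ring had a double one. C9 stays with two neighbours on the right, Cl6 and the methylene carbon. The side chain and the ester group look the same on both sides of the arrow.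

Conventions for these notes: the level is B3LYP-D3(BJ)/def2-SVP in the gas phase and the energies are given in electronic energy, unless something else is named; a barrier is counted from the minimum at the reactant end of the path. Also, the charges are IAO charges and the bond orders are of Wiberg's kind, in the IAO basis. The path runs in one stage.

What is open: where the top of the climb sits, how high it is, and how far the two breaking bonds have gone there. To follow the path, keep an eye on C9-N4 and C9-N1, the two ring bonds at C9. 25% into the stretch of the path in which the bonds change, the electronic energy at B3LYP-D3(BJ)/def2-SVP in the gas phase stands at 32.3 kcal/mol above the minimum at the reactant end of the path; C9-N4 is 1.64 Å long (bond order 0.80), C9-N1 is 1.92 Å long (0.66).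

Where does the transition state lie? The transition state comes at 37% of the stretch of the path in which the bonds change. What do C9-N4 and C9-N1 look like at that point? 37% into the stretch of the path in which the bonds change, the electronic energy at B3LYP-D3(BJ)/def2-SVP in the gas phase stands at 35.0 kcal/mol above the minimum at the reactant end of the path; C9-N4 is 1.76 Å long (bond order 0.63), C9-N1 is 2.07 Å long (0.50). How high is the climb for the whole step? In the calculation the step has a barrier of 35.0 kcal/mol in electronic energy above the minimum at the reactant end of the path at B3LYP-D3(BJ)/def2-SVP in the gas phase. Right beside it goes a barrier of 35.7 kcal/mol in electronic energy above the minimum at the reactant end of the path at ωB97M-V/def2-TZVP//B3LYP-D3(BJ)/def2-SVP in the gas phase. How far have the two breaking bonds gone at the transition state? The two breaking bonds have made 41% of their change in bond order at the transition state, on average: by that measure (under 40% early, over 60% late) it is central; where it lies on the way, in per cent of the stretch, is another measure.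

Past the top, the atoms to watch are still C9, N4 and N1. 52% into the stretch of the path in which the bonds change, the electronic energy at B3LYP-D3(BJ)/def2-SVP in the gas phase stands at 32.1 kcal/mol above the minimum at the reactant end of the path; C9-N4 is 1.93 Å long (bond order 0.41), C9-N1 is 2.25 Å long (0.30). At 52% of that stretch the path is not yet at its end: the energy there lies 20.1 kcal/mol above the minimum at the product end of the path. For the step as a whole, the calculation has a reaction energy of 12.0 kcal/mol in electronic energy between the minima at the two ends of the path at B3LYP-D3(BJ)/def2-SVP in the gas phase.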